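Bonds to make in `C[C:3]#[N+:5][N-:4]c1ccccc1.CS[C:1]#[C:8]C>>CS[c:1]1[c:3](C)[n:5][n:4](-c2ccccc2)[c:8]1C`: C3-C1 and N4-C8, and the drawing shows none that breaks. The step drawn here, read from left to right, is a 1,3-dipolar cycloaddition of a nitrile imine to an alkyne.

The nitrile imine is a chain of three heavy atoms: C3, N5, N4. C3 carries a methyl group and is joined by a triple bond to N5. N5 has the formal positive charge and is bonded to N4, which has the formal negative charge and a phenyl group on it. The two new bonds go at the ends of that chain, at C3 and N4. The alkyne has different groups at its two carbons: C1 carries a methylthio group through sulfur, C8 carries a methyl group, and C1-C8 is the triple bond between them. The labels fix the pairing: C3 is joined to C1, the carbon with sulfur on it, and N4 is joined to C8, the carbon with the methyl group. The product has a new five-membered ring, a pyrazole, made of C1, C3, N5, N4 and C8, and its formal charges are gone. C3-N5 and C1-C8, each drawn triple in the starting molecules, are now ring bonds. C1 now has the methylthio group and two ring neighbours, C3 and C8 each a methyl group and two ring neighbours, and N4 the phenyl group and two ring neighbours.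

Electronic energies in the gas phase, barriers from the separated molecules; both levels on geometries from B3LYP-D3(BJ)/def2-SVP. 11.7 kcal/mol at B3LYP/def2-SVP, 2.4 kcal/mol at B3LYP-D3(BJ)/def2-SVP: this step's barrier moves by -9.3 kcal/mol between the two. Eight of ten of the 112 steps of its class computed alike show a move between -7.6 kcal/mol and -4.8 kcal/mol, with a median of -6.0 kcal/mol: this step lies under the lower end of that span. For a next step of this class computed alike, add the class's median to its barrier at B3LYP/def2-SVP and allow 1.6 kcal/mol either way for the barrier at B3LYP-D3(BJ)/def2-SVP: of the steps counted, eight of ten or more bear that out. This step's own barriers, 11.7 kcal/mol at B3LYP/def2-SVP and 2.4 kcal/mol at B3LYP-D3(BJ)/def2-SVP, differ by 9.3 kcal/mol; once the median is added the distance is 3.3 kcal/mol (the sum: 5.7 kcal/mol): outside the allowance. This step is itself among the 112 steps counted.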